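`C[C:4](C)=[C:5](N)/[N:7]=[CH:3]/O`

Two methyl groups sit on C4, an amino group sits on C5, and a hydroxy group and one hydrogen sit on C3 in the step `C[C:4](C)=[C:5](N)/[N:7]=[CH:3]/O>>C[C:4]1(C)[N:7]2[C:5]1(N)[CH:3]2O`. This step is classed by the bonds that change in it: a carbon-carbon bond forms, a carbon-nitrogen bond forms, a carbon-carbon double bond becomes a single bond and a carbon-nitrogen double bond becomes a single bond; the other members are steps that start from one molecule, taken from a public data set and computed anew, that share this pattern. Membership goes by the changing bonds and by which of them share an atom, not by what else the molecule bears; the largest member has 9 non-hydrogen atoms.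

The reactant is an open chain with the backbone C4, C5, N7, C3: a carbon-carbon double bond joins C4 and C5, a single bond joins C5 and N7, and a carbon-nitrogen double bond joins N7 and C3. Neither C4 nor C5 carries a hydrogen, and N7 bears no group beyond its two chain neighbours. The drawn reactant has no ring. Two bonds form, and each joins atoms that stand one atom apart on the chain: C5-C3 forms across N7, and C4-N7 forms across C5. C5-C4 drops to a single bond, and C3-N7 drops to a single bond. The product is a bicyclic skeleton of two three-membered rings, one made of C4, C5 and N7, the other of C3, C5 and N7, with the bond between C5 and N7 shared. N7 now bears three carbons, C5 bears three ring neighbours and the amino group, C4 bears its two methyl groups within the ring, and C3 bears its hydrogen and hydroxy group within the ring.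

On geometries from B3LYP-D3(BJ)/def2-SVP throughout: electronic energies in the gas phase, with barriers from the minimum at the reactant end of the path. Between B3LYP/def2-SVP and B3LYP-D3(BJ)/def2-SVP this step's barrier moves by -0.4 kcal/mol: from 71.5 kcal/mol to 71.1 kcal/mol. Over 91 steps of the class, computed alike, that change has a median of -0.4 kcal/mol; its middle eight tenths run from -1.6 kcal/mol to +0.5 kcal/mol: this step lies inside that span. In the median the class hardly moves, by -0.4 kcal/mol: what matters is the allowance; what carries over to a next step computed alike is the barrier at B3LYP/def2-SVP plus the class's median, with an allowance of 1.2 kcal/mol, as an estimate of the barrier at B3LYP-D3(BJ)/def2-SVP: the sum lay that near in eight of ten or more of the steps counted. This step's own barriers, 71.5 kcal/mol at B3LYP/def2-SVP and 71.1 kcal/mol at B3LYP-D3(BJ)/def2-SVP, differ by 0.4 kcal/mol; once the median is added the distance is 0.0 kcal/mol (the sum: 71.1 kcal/mol): within the allowance. The 91 steps counted include this step.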